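`CC[S@:4](=O)[O:1][CH2:2][C:8]#[C:7]c1cccc(C#N)c1`

C7-S4 has to be made and C2-O1 has to be broken in `CC[S@:4](=O)[O:1][CH2:2][C:8]#[C:7]c1cccc(C#N)c1>>CC[S:4](=O)(=[O:1])[C:7](c1cccc(C#N)c1)=[C:8]=[CH2:2]`. As drawn, from left to right, this step is a [2,3] rearrangement of a propargyl sulfinate to an allenyl sulfone. The reactant is a sulfinate ester whose sulfur, S4, carries an ethyl group, one doubly bonded oxygen and O1, and S4 is drawn with a defined configuration. O1 links S4 to the methylene carbon C2, and C2 stands on C8, one carbon of an alkyne. The other alkyne carbon, C7, bears a benzene ring with a cyano group meta to C7. S4, O1, C2, C8 and C7 make up an open chain in the reactant, with S4 and C7 as its two ends. In the calculation, these reacting atoms form a ring of five atoms at the saddle point. The product is a sulfone: S4 now holds two doubly bonded oxygens, O1 being one of them, and its new bond goes to C7. O1-S4 rises to a double bond. C7 bears the sulfonyl group and the benzene ring, and C7-C8, a triple bond in the reactant, is a double bond in the product. C8-C2 rises to a double bond, which leaves C2 as the methylene end of an allene, with O1 lost from it. On geometries from B3LYP-D3(BJ)/def2-SVP throughout: electronic energies in the gas phase, with barriers from the reactant at its lowest located minimum. At B3LYP-D3(BJ)/def2-SVP this step's barrier is 33.0 kcal/mol, at B3LYP-D3(BJ)/def2-TZVP 27.8 kcal/mol: a move by -5.2 kcal/mol. In its class 85 steps are computed alike, median move -6.2 kcal/mol; the middle eight tenths reach from -7.2 kcal/mol to -5.6 kcal/mol: this step lies over the upper end of that span. For a next step computed alike, put the B3LYP-D3(BJ)/def2-TZVP barrier at the B3LYP-D3(BJ)/def2-SVP barrier plus the class's median, allowance 1.0 kcal/mol: among the steps counted the allowance covered eight of ten or more. Before anything is added, this step's two barriers stand 5.2 kcal/mol apart; the sum comes to 26.8 kcal/mol with the median, 1.0 kcal/mol away: within the allowance; the allowance is the longer of the span's two sides from the median, so a step beyond the end nearer the median can still lie within the allowance. This step does not belong to the 85 steps counted.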